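`[Rh+2:4]<-1<-2<-3<-4(<-[cH]5[cH]1[cH-]2[cH]3[cH]45)(<-[n:1]1c(-c2[cH:5]cc(Cl)s2)cc(-c2oc(cc2)Cl)cc1-c1ccc(C)cc1)[O:2]C(=[O:6])C`

Both sides of this step keep the same frame: a cyclopentadienyl ring on Rh4, the pyridine nitrogen N1 on Rh4, and an acetate unit held through O2. The pyridine also keeps its chlorothiophene, chlorofuran and tolyl groups. Here is the step: `[Rh+2:4]<-1<-2<-3<-4(<-[cH]5[cH]1[cH-]2[cH]3[cH]45)(<-[n:1]1c(-c2[cH:5]cc(Cl)s2)cc(-c2oc(cc2)Cl)cc1-c1ccc(C)cc1)[O:2]C(=[O:6])C>>[Rh+2:4]<-1<-2<-3<-4<-5(<-[O:2]=C(C)[OH:6])(<-[cH-]6[cH]4[cH]1[cH]2[cH]63)[c:5]1c(sc(c1)Cl)-c1cc(cc(-c2ccc(C)cc2)[n:1]15)-c1ccc(o1)Cl`.

What happens here is a carbon-hydrogen cleavage at rhodium in which a bound carboxylate takes the hydrogen. In the starting complex Rh4 carries cyclopentadienyl and acetate. Behind both energies and geometries stands a neural network potential, OrbMol v2.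

Now the ligand. The chlorofuran sits on the pyridine carbon opposite N1, while the tolyl ring and the thiophene take the carbons flanking N1. The thiophene joins the pyridine through the carbon next to its sulfur, C5 is the neighbouring ring carbon carrying H5, and chlorine sits on the other carbon next to the sulfur. In the acetate, O2 holds the metal and O6 is the carbonyl oxygen, bonded to carbon alone. The drawing omits it, but at the start C5 is in contact with Rh4. By the drawing, Rh4-C5 and H5-O6 form, and C5-H5 breaks. On the product side, Rh4, N1, the two junction carbons and C5 make a five-membered ring, and the acetate has become acetic acid, still on Rh4 through O2, with the former H5 on O6. The complex carries one positive charge overall, and no counterion was included.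

The drawing leaves some things open. How far has H5 travelled at the saddle point, and does it go straight across to O6? How wide is the opening at the metal between O2 and C5? Do N1 and O2 stay put as C5 arrives? And what does the whole move cost?

Take the carbon first, then the hydrogen. Rh4-C5 is 2.20 Å in the transition state, against 2.49 Å in the reactant form and 2.01 Å in the product form. C5-H5 is 1.08 Å in the reactant form and 1.27 Å at the transition state, and H5-O6 runs from 1.38 Å at the saddle point to 0.98 Å in the product form. The angle C5-H5-O6 measures 169° at the saddle, and the angle O2-Rh4-C5 measures 97° at the saddle point. Then the atoms that stay on the metal. Rh4-N1 passes from 2.10 Å through 2.12 Å at the saddle to 2.14 Å, and in the reactant form Rh4-O2 is 2.04 Å, at the saddle point 2.08 Å, in the product form 2.15 Å.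

On to the energies. OrbMol v2 was fitted to ωB97M-V/def2-TZVPD; a small network trained at that level on like steps corrected the electronic energies. The start is the form with one arm of the carboxylate free, and the cost of getting there from the chelate is left out. Zero-point energy is not part of the electronic energies, while a hydrogen moves in this step. Values are gas-phase electronic energy, measured from the starting form. The path crosses a saddle point 10.1 kcal/mol above the start. One starting conformer lies behind the barrier. The end lies 9.7 kcal/mol below the start, and the profile gives 19.8 kcal/mol for the reverse step. The earlier and later steps of the cycle were left out.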